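We start at the reactant end of the path, before any bond has started to change, with two separate molecules: diazoethane and butanenitrile. The change as drawn is `C[CH:7]=[N+:1]=[N-:9].CCC[C:2]#[N:8]>>CCC[C:2]1=[N:8][N:9]=[N:1][C@@H:7]1C`. The step drawn here, read from left to right, is a 1,3-dipolar cycloaddition of a diazo compound to a nitrile.

Go through the diazo partner, `C[CH:7]=[N+:1]=[N-:9]`, atom by atom. C7 is the carbon of the diazo group; it bears a methyl group and one hydrogen, and a double bond ties it to N1. N1 is the middle nitrogen and carries the formal plus charge. N9 is the terminal nitrogen and carries the formal minus charge, with a double bond back to N1.

Now the nitrile, `CCC[C:2]#[N:8]`. C2 is the nitrile carbon and bears a straight propyl chain. N8 is the nitrile nitrogen, tied to C2 by a triple bond and bearing nothing else. So the carbon that reacts on the diazo side has a methyl group on it, the carbon that reacts on the nitrile side has a propyl chain on it, and the two nitrogens N9 and N8 carry no group at all.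

Two bonds form. C7-C2 is a new bond between the two carbons, and N9-N8 is a new bond between the two outer nitrogens. No bond breaks outright. C7-N1 drops to a single bond, and C2-N8 drops to a double bond. N1-N9 is drawn as a double bond on both sides of the arrow, and the formal charges on N1 and N9 are gone in the drawn product.

The step joins two molecules into one, and all three nitrogen atoms stay in it. The product, `CCC[C:2]1=[N:8][N:9]=[N:1][C@@H:7]1C`, is a neutral ring of five atoms, running C2, N8, N9, N1, C7 and back to C2. C2 keeps its propyl chain. C7 keeps its methyl group and its hydrogen, and with N1 and C2 as its other neighbours it is drawn as a stereocentre of one defined hand.

At the transition state the reacting atoms form a ring of five atoms.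

How far a bond has come means the share that it has made of its change in Wiberg bond order between the path's two ends; energies are electronic, at B3LYP-D3(BJ)/def2-SVP, in the gas phase, counted from the complex of the two partners. The step has a barrier of 23.9 kcal/mol and a reaction energy of -6.0 kcal/mol. At the saddle point C7-C2 measures 2.02 Å (bond order 0.42) and N9-N8 measures 2.33 Å (bond order 0.26). 34%: so far, on the mean, the two forming bonds have come at the saddle point; over 53 steps of the class, computed alike, the median is 33%, and the middle eight tenths run from 28% to 37%: this step lies inside that span. These steps split at their median reaction energy, -10.0 kcal/mol: the more downhill half has its saddle points at a median of 31%, the other half at 36%: in this class the bonds have come less far at the saddle points of the more downhill steps; this step is of the less downhill half. Over 154 classes computed alike the classes' saddle points lie at a median of 26% in the most downhill third of the classes, by their median reaction energies (-108.0 kcal/mol to -35.0 kcal/mol), of 39% in the middle third and of 51% in the third at the uphill end (-10.0 kcal/mol to +38.3 kcal/mol); this step's class, at -10.0 kcal/mol, stands in the last third; for related steps textbooks know this direction, the more downhill the earlier the saddle point, as the Hammond postulate. Over the steps of this step's class the bond in C7-C2's place is the further along at the saddle point in 55 of every 100, the one in N9-N8's place in 0; in 45 the two are level or no call can be made; for this step no call can be made. A next step of this step's class has 5 points to allow for around the class's median: eight of ten or more of its steps keep within that; less far the more downhill that next step is.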